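How high is the barrier of this step, when one saddle point can be quoted as so many different numbers?

Begin with the drawing: `C[N-:8][N+:2]#[C:1]C(F)(F)F.C[C:7](C)=[CH:5]OC(F)(F)F>>C[N:8]1[N:2]=[C:1](C(F)(F)F)[C:7](C)(C)[C@H:5]1OC(F)(F)F`. C1 carries the trifluoromethyl group and N8 carries a methyl group, and both are bonded to N2. In the other molecule, C7 carries two methyl groups, while C5 carries a hydrogen and the trifluoromethoxy group. C1-C7 and N8-C5 are the two bonds that form, and the drawn product has a five-membered ring.

As drawn, from left to right, this step is a 1,3-dipolar cycloaddition of a nitrile imine to an alkene.

From the structures alone, the forecaster reasoned that the trifluoromethyl group would make C1 the electrophilic end. It reasoned that the oxygen on C5 would push electron density onto C7, and that this match should help the two ends meet. It expected the trifluoromethyl group on that oxygen to weaken the push. The forecaster thought the two methyl groups on C7 should add a cost as C1 closes onto that carbon. For the overall energy, the forecaster judged the nitrogen partner to be an unstable, high-energy species. It expected the two new sigma bonds to release a great deal of energy, and it thought the new quaternary centre should trim that release a little.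

Now for numbers. What follows is electronic energy at ωB97M-V/def2-TZVP on geometries from B3LYP-D3(BJ)/def2-SVP in the gas phase, with each barrier counted from the separated molecules, wherever nothing else is named.

The calculation finds a 9.5 kcal/mol barrier above the separated molecules, in electronic energy at ωB97M-V/def2-TZVP//B3LYP-D3(BJ)/def2-SVP in the gas phase. On the height of this saddle point, the blind forecast of 12.0 kcal/mol for the barrier in electronic energy above the separated molecules at ωB97M-V/def2-TZVP//B3LYP-D3(BJ)/def2-SVP in the gas phase was 2.5 kcal/mol too high.

One kind of energy further on stands a 10.4 kcal/mol barrier above the separated molecules, in electronic energy with zero-point energy at ωB97M-V/def2-TZVP//B3LYP-D3(BJ)/def2-SVP in the gas phase. Enthalpy comes next, with a 9.9 kcal/mol barrier above the separated molecules, in enthalpy at ωB97M-V/def2-TZVP//B3LYP-D3(BJ)/def2-SVP in the gas phase. Free energy brings a 25.6 kcal/mol barrier above the separated molecules, in free energy (harmonic, 1 atm) at ωB97M-V/def2-TZVP//B3LYP-D3(BJ)/def2-SVP in the gas phase. Going from electronic energy to free energy (harmonic, 1 atm) at B3LYP-D3(BJ)/def2-SVP in the gas phase raises the barrier, counted from the separated molecules, by 16.1 kcal/mol. The treatment of low modes then gives a 25.4 kcal/mol barrier above the separated molecules, in free energy (low modes after Grimme, 1 atm) at ωB97M-V/def2-TZVP//B3LYP-D3(BJ)/def2-SVP in the gas phase.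

The standard state of a free energy for dissolved species is a reference concentration of unit molarity for every species, in place of a reference pressure. Moving to that standard state gives a 23.7 kcal/mol barrier above the separated molecules, in free energy (harmonic, 1 M) at ωB97M-V/def2-TZVP//B3LYP-D3(BJ)/def2-SVP in the gas phase. The same move with the other low-mode treatment gives a 23.5 kcal/mol barrier above the separated molecules, in free energy (low modes after Grimme, 1 M) at ωB97M-V/def2-TZVP//B3LYP-D3(BJ)/def2-SVP in the gas phase.

Now keep the geometries and change the method. With the saddle point and the minima on both sides kept as optimised at B3LYP-D3(BJ)/def2-SVP, the barrier in electronic energy above the separated molecules in the gas phase comes to 3.5 kcal/mol at B3LYP-D3(BJ)/def2-SVP, 2.9 kcal/mol at B3LYP-D3(BJ)/6-31G(d), 6.9 kcal/mol at ωB97X-D/def2-SVP, 11.8 kcal/mol at ωB97X-D/def2-TZVP and 9.5 kcal/mol at ωB97M-V/def2-TZVP. Begin with the same functional on another basis: from B3LYP-D3(BJ)/def2-SVP to B3LYP-D3(BJ)/6-31G(d)//B3LYP-D3(BJ)/def2-SVP the barrier, counted from the separated molecules, moves by 0.6 kcal/mol: the two values count as about the same; both barriers are in electronic energy in the gas phase. With a new functional on the same basis, from B3LYP-D3(BJ)/def2-SVP to ωB97X-D/def2-SVP//B3LYP-D3(BJ)/def2-SVP the barrier, counted from the separated molecules, rises by 3.4 kcal/mol; both barriers are in electronic energy in the gas phase. With both changed, from B3LYP-D3(BJ)/def2-SVP to ωB97X-D/def2-TZVP//B3LYP-D3(BJ)/def2-SVP the barrier, counted from the separated molecules, rises by 8.3 kcal/mol; both barriers are in electronic energy in the gas phase.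

Where does the step lead? The path ends with a reaction energy that comes to -63.7 kcal/mol between the minima at the two ends of the path, in electronic energy at B3LYP-D3(BJ)/def2-SVP in the gas phase. The calculation also has a reaction energy that comes to -71.5 kcal/mol between the minima at the two ends of the path, in electronic energy at ωB97M-V/def2-TZVP//B3LYP-D3(BJ)/def2-SVP in the gas phase. Next stands a reaction energy that comes to -77.0 kcal/mol between the separate, relaxed molecules of the two sides, in electronic energy at ωB97M-V/def2-TZVP//B3LYP-D3(BJ)/def2-SVP in the gas phase. The blind forecast of -49.0 kcal/mol for the reaction energy in electronic energy between the separate, relaxed molecules of the two sides at ωB97M-V/def2-TZVP//B3LYP-D3(BJ)/def2-SVP in the gas phase was 28.0 kcal/mol too high.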